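Start from the drawing, and take nothing beyond it for now: `C[CH:8]=[N+:4]=[N-:3].COc1ccc([N:1]=[C:2]=[S:7])cc1>>COc1ccc(/[N:1]=[C:2]2\[N:3]=[N:4][C@H:8](C)[S:7]2)cc1`. Here partner A is `C[CH:8]=[N+:4]=[N-:3]`, which bears N3, N4 and C8, and partner B is `COc1ccc([N:1]=[C:2]=[S:7])cc1`, which bears N1, C2 and S7. On partner A, C8 carries a methyl group and a hydrogen, while N3 stands at the open end of the diazo group and carries no other atom. On partner B, N1 carries the benzene ring with its methoxy group, and C2 stands between N1 and S7 and bears no group of its own. The product holds a five-membered ring. Two bonds form, C8-S7 and N3-C2. C8-N4 drops to a single bond, and S7-C2 drops to a single bond. The step drawn here, read from left to right, is a 1,3-dipolar cycloaddition of a diazo compound to an isothiocyanate. This way round at the carbon-sulfur double bond is one of several ways in which these two partners could add: at either double bond of the isothiocyanate group, and either way round at each; calculation alone does not settle which way such partners take in an experiment.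

What does the drawing leave open? It shows two new bonds and says nothing of their timing. Does an intermediate sit between them, or does one path carry both? The path has a single stage, and along the path C8-S7 and N3-C2 change together.

A claim of that kind deserves a check against the geometry. How long are the new bonds at the saddle point? The calculation places C8-S7 at 2.43 Å and N3-C2 at 2.08 Å at the transition state. The comparison is C8-S7 at 1.83 Å at the product end of the path and N3-C2 at 1.44 Å.

Lengths alone do not say how much bonding exists, so a second measure is needed. Here by bond order is meant the Wiberg bond order in the IAO basis, by charge the IAO charge, at B3LYP-D3(BJ)/def2-SVP. The bond order of C8-S7 at the transition state, 0.37, and that of N3-C2, 0.38, are about the same. The two forming bonds have made 37% of their change in bond order on average at the transition state, and this is an early transition state. And the two bonds that give up their double character? The saddle point has C8-N4 with a bond order of 1.33 at the transition state and S7-C2 with a bond order of 1.50.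

Which partner gives electrons? Partner A has given up 0.16 e of charge at the transition state, and partner B has taken up 0.16 e of charge at the transition state. Do the frontier orbitals single out that direction? The gap from the HOMO of partner A to the LUMO of partner B at B3LYP-D3(BJ)/def2-SVP, 4.7 eV, and the gap from the HOMO of partner B to the LUMO of partner A at B3LYP-D3(BJ)/def2-SVP, 4.7 eV, are about the same.

Only now is the question of height worth asking, and it needs a convention. Energies are given in electronic energy with zero-point energy at ωB97M-V/def2-TZVP//B3LYP-D3(BJ)/def2-SVP in the gas phase and a barrier is counted from the complex of the two partners, unless something else is named. How high is the step? The calculation arrives at a barrier that comes to 25.0 kcal/mol in electronic energy with zero-point energy above the complex of the two partners at ωB97M-V/def2-TZVP//B3LYP-D3(BJ)/def2-SVP in the gas phase.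

What does it cost to bend each partner into shape, and what comes back from their contact? The 20.9 kcal/mol of electronic energy to distort partner A, the 17.2 kcal/mol of electronic energy to distort partner B and the electronic interaction energy of -19.6 kcal/mol between them add up to the barrier of 18.5 kcal/mol in electronic energy above the separated molecules at B3LYP-D3(BJ)/def2-SVP in the gas phase.

Where does the step end? The path closes with a -13.4 kcal/mol reaction energy in electronic energy with zero-point energy between the minima at the two ends of the path at ωB97M-V/def2-TZVP//B3LYP-D3(BJ)/def2-SVP in the gas phase.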